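`C/[C:5]([CH3:7])=[C:9](\c1ccncc1)[CH:2]=[O:4]`

Today you start from two bonds, H7-C7 and H7-O4, and from the reaction that contains them: `C/[C:5]([CH3:7])=[C:9](\c1ccncc1)[CH:2]=[O:4]>>C[C:5](=[CH2:7])/[C:9](c1ccncc1)=[CH:2]\[OH:4]`. As drawn, from left to right, this step is a [1,5] sigmatropic shift of hydrogen from a methyl group, cis to the carbonyl group, to the oxygen of an enone or enal, giving a dienol. What do you have on the left? An aldehyde whose carbon C2 is bound to C9, one end of a carbon-carbon double bond, with C5 at the other end and two methyl groups on C5. And on the right? A dienol, with its hydroxyl group on C2 and a methylene end on C5. Which bond is new, and which is gone? H7-O4 forms and H7-C7 breaks. C7, a methyl carbon on the left, is the methylene carbon on the right, with two hydrogens. What happens to the bonds between those two ends? C7-C5 rises to a double bond. C5-C9 drops to a single bond. C9-C2 rises to a double bond. C2-O4 drops to a single bond. You can trace all four along one chain of five atoms, from C7 through C5, C9 and C2 to O4, with H7 bound at one end of the chain on the left and at the other end on the right. What else sits at the reacting atoms? C9 carries a pyridine ring, bound through the ring carbon opposite the nitrogen, and C2 carries one hydrogen of its own. Both reaction energies are differences between the reactant and the product, each at its lowest located minimum, product side less reactant side; the level is B3LYP-D3(BJ)/def2-SVP in the gas phase, for geometries and harmonic frequencies too; in this class one molecule becomes another; 298.15 K, every species an ideal gas at 1 atm. The correction of this step is +1.2 kcal/mol: its reaction energy is 7.5 kcal/mol in electronic energy and 8.7 kcal/mol in free energy. +0.6 kcal/mol is the entropy term by itself: with the count of molecules unchanged, translation carries over and rotation nearly so; beside the entropy term stands +0.6 kcal/mol of zero-point energy and thermal enthalpy. For the 14,077 computed steps of whatever class in which one molecule becomes another, the largest with 26 non-hydrogen atoms, the correction has a median of 0.0 kcal/mol, and four in five lie between -1.7 kcal/mol and +2.8 kcal/mol; where no class is known, nothing is added to the electronic reaction energy; keep a margin of 2.8 kcal/mol. In this one class 153 steps are counted: median correction +1.3 kcal/mol, four fifths of them between +0.9 kcal/mol and +1.9 kcal/mol; the step told here stands inside that range. With the class known, add 1.3 kcal/mol to a further step's electronic reaction energy to get the one in free energy, with a margin of 0.6 kcal/mol, as far as that range reaches from the median; the margins told here describe the correction's spread, not the reaction energy's accuracy. Here the rule by the count of molecules leaves 7.5 kcal/mol as it stands, and the calculation gives 8.7 kcal/mol: a gap of 1.2 kcal/mol, inside that rule's margin of 2.8 kcal/mol. The class's rule yields 7.5 kcal/mol plus 1.3 kcal/mol, that is 8.8 kcal/mol, and leaves 0.1 kcal/mol to the computed 8.7 kcal/mol: inside the class's margin of 0.6 kcal/mol; of the two the class's rule lands nearer.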